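`CC[C:1]#[N+:5][CH2-:8].[CH2:9]=[O:4]`

Notes to self, starting at the reacting atoms. An ethyl group sits on C1 of `CC[C:1]#[N+:5][CH2-:8]`, N5 stands next to C1 with the positive charge, and C8 beyond it is a methylene end with the negative charge. The other molecule, `[CH2:9]=[O:4]`, is formaldehyde: C9 carries two hydrogens and a double bond to O4. On the product side stands `CC[C:1]1=[N:5][CH2:8][O:4][CH2:9]1`, a neutral five-membered ring with one oxygen and one nitrogen. The step drawn here, read from left to right, is a 1,3-dipolar cycloaddition of a nitrile ylide to a carbonyl group. Two new bonds appear: C1-C9 forms, joining the ylide's ethyl-bearing carbon to the formaldehyde carbon, and C8-O4 forms, joining the methylene end to the oxygen. C9-O4 drops to a single bond. The triple bond at C1 in the ylide is drawn as a double bond to N5 in the product. The formal charges on N5 and C8 are gone, and C8 and C9 each carry two hydrogens on the product side. Electronic energies in the gas phase are used throughout; the geometries come from B3LYP-D3(BJ)/def2-SVP and stay the same at both levels; a reaction energy is the difference between the separate, relaxed molecules of the two sides. The reaction energy of this step is -61.6 kcal/mol at B3LYP-D3(BJ)/def2-SVP, -57.9 kcal/mol at B3LYP-D3(BJ)/def2-TZVP: a shift of +3.7 kcal/mol. Within the class, over 51 counted steps, the same change of level shifts the reaction energy by +4.8 kcal/mol in the median, by +3.8 kcal/mol to +7.0 kcal/mol in eight of ten; this step, one of those counted, lies under that span. Given a further step of the class, its reaction energy at B3LYP-D3(BJ)/def2-SVP plus 4.8 kcal/mol stands for the one at B3LYP-D3(BJ)/def2-TZVP, usually to within 2.2 kcal/mol (how far the span above reaches from its median); such a margin covers the move from one level to the other and says nothing of the error left at the second. Worked on this step, -61.6 kcal/mol plus 4.8 kcal/mol makes -56.8 kcal/mol; the calculation at B3LYP-D3(BJ)/def2-TZVP has -57.9 kcal/mol; the difference, 1.1 kcal/mol, is inside the margin; a step beyond the span's end nearer the median can still lie inside the margin, which is the span's longer side.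

How often such an estimate holds was counted on some computed cases of the class; for further cases it may hold less often.

On the same geometries the more reliable ωB97M-V/def2-TZVP gives this step a reaction energy of -68.0 kcal/mol.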